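`C[C:4]#[N+:5][O-:7].CC[C:6](C(F)F)=[O:8]`

Start with the ring of five atoms in which the bonds change: C4, N5 and O7 on one molecule, C6 and O8 on the other. You have the step in front of you as `C[C:4]#[N+:5][O-:7].CC[C:6](C(F)F)=[O:8]>>CC[C@@:6]1(C(F)F)[O:7][N:5]=[C:4](C)[O:8]1`. The step drawn here, read from left to right, is a 1,3-dipolar cycloaddition of a nitrile oxide to a carbonyl group. Partner A is `C[C:4]#[N+:5][O-:7]`, which bears C4, N5 and O7, and partner B is `CC[C:6](=[O:8])C(F)F`, which bears C6 and O8.

What can you read off the drawing? In partner A, C4 carries a methyl group and a triple bond to N5, N5 bears the formal positive charge, and O7 at the end of the chain bears the formal negative charge. In partner B, C6 is the carbonyl carbon, double-bonded to O8, and it carries an ethyl group and a difluoromethyl group. Which bonds have to form? Two: C4-O8 forms and O7-C6 forms, so the ring closes. Nothing in the drawing breaks outright, yet O8-C6 drops to a single bond and the triple bond C4-N5 drops to a double bond.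

Does an intermediate lie on the way, or does the ring close in one go? The path runs in one stage. Now measure the saddle point. The optimised structure has C4-O8 at 1.99 Å and O7-C6 at 2.08 Å at the transition state. In the finished ring the same two bonds stand as C4-O8 at 1.36 Å at the product end of the path and O7-C6 at 1.43 Å.

Turn now from lengths to bond orders. Charges are IAO charges and bond orders are Wiberg bond orders in the IAO basis, at B3LYP-D3(BJ)/def2-SVP. How far has each new bond come? The bond order of C4-O8 at the transition state, 0.29, and that of O7-C6, 0.31, are about the same, with a synchronicity of 0.93 at the transition state. And the drawn multiple bonds? At the same point the structure carries an O8-C6 bond order of 1.53 at the transition state and a C4-N5 bond order of 2.17. Where on the path are you standing? On average the two forming bonds stand at 30% of their change in bond order, and the saddle point is early.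

Which partner gives electrons? Partner A has given up 0.11 e of charge at the transition state, and partner B has taken up 0.11 e of charge at the transition state. Compare the two orbital pairings across the partners: the gap from the HOMO of partner A to the LUMO of partner B at B3LYP-D3(BJ)/def2-SVP, 5.5 eV, is smaller than the gap from the HOMO of partner B to the LUMO of partner A at B3LYP-D3(BJ)/def2-SVP, 8.2 eV.

Now for the height of the climb. Unless the sentence names something else, read every energy as free energy (low modes after Grimme, 1 M) at ωB97M-V/def2-TZVP on geometries from B3LYP-D3(BJ)/def2-SVP in the gas phase and every barrier as measured from the complex of the two partners. The calculation gives a barrier of 17.4 kcal/mol at ωB97M-V/def2-TZVP//B3LYP-D3(BJ)/def2-SVP in the gas phase, in free energy (low modes after Grimme, 1 M), above the complex of the two partners. What does it cost to bend each partner into shape? The electronic distortion energy of partner B at B3LYP-D3(BJ)/def2-SVP in the gas phase, 7.1 kcal/mol, is smaller than that of partner A, 24.8 kcal/mol. Once bent, the two partners meet with an electronic interaction energy of -25.2 kcal/mol between the two distorted partners at the transition state at B3LYP-D3(BJ)/def2-SVP in the gas phase. And where does the step end? The computed path reaches the product with a -30.2 kcal/mol reaction energy at ωB97M-V/def2-TZVP//B3LYP-D3(BJ)/def2-SVP in the gas phase, in free energy (low modes after Grimme, 1 M), between the minima at the two ends of the path.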